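What do the structures show? The diene `[CH2:3]=[CH:9][C:2](=[CH2:7])Br` is a chain of four carbons, C3, C9, C2 and C7, with a bromine on the inner carbon C2. Its partner `C[CH:6]=[O:1]` has a carbon-oxygen double bond, C6 to O1, and C6 carries a methyl group. In the product `C[C@H]1CC=C(Br)CO1` all of these atoms lie in a six-membered ring.

Which bonds must change? C3-C6 forms and C7-O1 forms. C3-C9, C2-C7 and C6-O1 each drop to a single bond, and C9-C2 rises to a double bond. At the saddle point the reacting atoms form a ring of six atoms, in the exo shape.

How high would one place the climb from the drawings alone? The forecaster reasoned that a plain aldehyde with no acid to help it should be a reluctant partner for a diene. It thought that the bromine would neither help nor hurt the diene. The barrier was therefore expected to be that of an ordinary unactivated pair. For the reaction energy the forecaster argued that trading pi bonds for sigma bonds should release energy, but that giving up a strong carbonyl pi bond should leave the release smaller than with an all-carbon partner.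

An energy needs a convention: unless something else is named, an energy here is an electronic energy at ωB97M-V/def2-TZVP on geometries from B3LYP-D3(BJ)/def2-SVP in the gas phase, and a barrier is counted from the separated molecules. For this saddle point the calculation gives a barrier in electronic energy above the separated molecules at ωB97M-V/def2-TZVP//B3LYP-D3(BJ)/def2-SVP in the gas phase that comes to 28.8 kcal/mol. On the height of the climb, the blind forecast of 24.0 kcal/mol for the barrier in electronic energy above the separated molecules at ωB97M-V/def2-TZVP//B3LYP-D3(BJ)/def2-SVP in the gas phase was 4.8 kcal/mol too low. The blind forecast of -22.0 kcal/mol for the reaction energy in electronic energy between the separate, relaxed molecules of the two sides at ωB97M-V/def2-TZVP//B3LYP-D3(BJ)/def2-SVP in the gas phase was 6.2 kcal/mol too high.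

What do the vibrations add? With the zero-point term, going from electronic energy to electronic energy with zero-point energy at B3LYP-D3(BJ)/def2-SVP in the gas phase raises the barrier, counted from the separated molecules, by 2.3 kcal/mol. The enthalpy version is a barrier in enthalpy above the separated molecules at ωB97M-V/def2-TZVP//B3LYP-D3(BJ)/def2-SVP in the gas phase that comes to 30.1 kcal/mol.

And the free energy? Here going from electronic energy to free energy (harmonic, 1 atm) at B3LYP-D3(BJ)/def2-SVP in the gas phase raises the barrier, counted from the separated molecules, by 15.0 kcal/mol.

How are the softest vibrations handled? In the treatment after Grimme each vibration's entropy lies between that of a harmonic oscillator and that of a free rotor, closer to the rotor the softer the vibration, while zero-point energy and enthalpy stay harmonic. With it one obtains a barrier in free energy (low modes after Grimme, 1 atm) above the separated molecules at ωB97M-V/def2-TZVP//B3LYP-D3(BJ)/def2-SVP in the gas phase that comes to 44.3 kcal/mol.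

Which standard state is meant? Back in the harmonic treatment, the other standard state yields a barrier in free energy (harmonic, 1 M) above the separated molecules at ωB97M-V/def2-TZVP//B3LYP-D3(BJ)/def2-SVP in the gas phase that comes to 41.9 kcal/mol.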